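Notes to self: start with the drawing, `C=C/[CH:4]=[N+:5](\C)[CH2-:2].COC(=O)OC[C:6]#[CH:1]>>C=C[C@H:4]1[N:5](C)[CH2:2][C:6](COC(=O)OC)=[CH:1]1`. In the ylide `C=C/[CH:4]=[N+:5](\C)[CH2-:2]`, N5 carries a methyl group and the positive formal charge, and it is bonded to both carbons that react. C2 is a bare methylene end with the negative formal charge. C4 has one hydrogen and a vinyl group, and it is double-bonded to N5. So the reacting unit of this partner is the three-atom chain C4, N5, C2, with one substituted end and one unsubstituted end.

In the alkyne `COC(=O)OC[C:6]#[CH:1]`, C1 is the terminal carbon and keeps its hydrogen. C6 carries the chain: one methylene, then oxygen, then the methyl carbonate group. No oxygen is bonded directly to C6, and the carbonate group stays outside the reacting atoms. This partner also has one substituted end and one unsubstituted end.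

Two bonds form whichever way the partners meet, and no bond breaks as drawn. The new ring has five atoms: C2, N5, C4 and the two alkyne carbons. That leaves a fork. On the substituted carbon at unsubstituted carbon path, C4-C1 and C2-C6 form, and the product is `C=C[C@@H:4]1[CH:1]=[C:6](COC(=O)OC)[CH2:2][N:5]1C`. On the substituted carbon at substituted carbon path, C4-C6 and C2-C1 form, and the product is `C=C[C@H:4]1[C:6](COC(=O)OC)=[CH:1][CH2:2][N:5]1C`. C4-N5 drops to a single bond on both paths, and the triple bond becomes a ring double bond. In the products, C6 with its chain is bonded to C2 on the one path and to C4 on the other.

What would one guess from the structures alone? The forecaster reasoned that the alkyne would discriminate poorly between its ends. It thought that the chain on C6 would neither strongly withdraw nor donate. The forecaster argued that the vinyl group would leave C2 somewhat more nucleophilic, and that the alkyne would offer little preference for where C2 should land. The forecaster reasoned that contact between the substituents would then decide. Bonding C4 to C6 would push the two substituted centres into contact. Bonding C4 to C1 should set each substituted carbon against an unsubstituted one, and that arrangement should be more comfortable. The forecaster expected that the substituted carbon at unsubstituted carbon path would have the lower barrier.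

Unless something else is named, barriers are counted from the separated molecules and given in electronic energy, in the gas phase, at ωB97M-V/def2-TZVP//B3LYP-D3(BJ)/def2-SVP. The blind forecast that the substituted carbon at unsubstituted carbon path would have the lower barrier does not hold: the barrier in electronic energy above the separated molecules at ωB97M-V/def2-TZVP//B3LYP-D3(BJ)/def2-SVP in the gas phase on the substituted carbon at unsubstituted carbon path, -3.0 kcal/mol, and that on the substituted carbon at substituted carbon path, -3.0 kcal/mol, are about the same. As for the gap, the barrier in electronic energy above the separated molecules at ωB97M-V/def2-TZVP//B3LYP-D3(BJ)/def2-SVP in the gas phase of the substituted carbon at substituted carbon path and that of the substituted carbon at unsubstituted carbon path lie 0.0 kcal/mol apart, which counts as about the same. The substituted carbon at unsubstituted carbon path and the substituted carbon at substituted carbon path lie too close to name a winner.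

Where do the two transition states stand? At each one the reacting atoms form a ring of five atoms. The bond orders are of Wiberg's kind, in the IAO basis and the charges are IAO charges, at B3LYP-D3(BJ)/def2-SVP. The transition state is early in both paths. The two paths are about the same in the mean share of their change in bond order that the two forming bonds have made and the charge on C4, all at the transition state.

Now the balance between the two forming bonds. The synchronicity at the transition state of the substituted carbon at unsubstituted carbon path, 0.99, is larger than that at the transition state of the substituted carbon at substituted carbon path, 0.78. Bond by bond, at the transition state of the substituted carbon at unsubstituted carbon path, C2-C6 and C4-C1 are about equally far along.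

Next the charges, starting with the methylene end, which is the same atom on both paths: the charge on C2 at the transition state of the substituted carbon at substituted carbon path, -0.26 e, is more positive than that at the transition state of the substituted carbon at unsubstituted carbon path, -0.29 e. The alkyne carbons on the substituted carbon at unsubstituted carbon path show a charge of -0.24 e on C1 at the transition state of the substituted carbon at unsubstituted carbon path and a charge of -0.08 e on C6. The alkyne carbons on the substituted carbon at substituted carbon path show a charge of -0.23 e on C1 at the transition state of the substituted carbon at substituted carbon path and a charge of -0.10 e on C6.

Then the two products. The reaction energy in electronic energy between the separate, relaxed molecules of the two sides at ωB97M-V/def2-TZVP//B3LYP-D3(BJ)/def2-SVP in the gas phase on the substituted carbon at unsubstituted carbon path, -86.1 kcal/mol, and that on the substituted carbon at substituted carbon path, -86.7 kcal/mol, are about the same.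

One more look at the barriers, on the geometry's own level: the barrier in electronic energy above the separated molecules at B3LYP-D3(BJ)/def2-SVP in the gas phase on the substituted carbon at unsubstituted carbon path, -4.6 kcal/mol, is higher than that on the substituted carbon at substituted carbon path, -6.4 kcal/mol.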